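What did the forecaster have to go on, and what was kept from it? It had the drawn structures, the list of bonds that change, and the questions. It had no energy, no length and no bond order from any calculation. The reactant is `[H]/N=C\C/C(N)=C\O` and the product is `[H]/N=C\C(O)C(=C)N`; with labels on the reacting atoms the step reads `[H]/N=[CH:2]\[CH2:3]/[C:8](N)=[CH:6]\O>>[H]/N=[CH:2]\[CH:6](O)[C:8](N)=[CH2:3]`. In the reactant, C2 is the imine carbon and it is bonded to the methylene carbon C3. C3 is bonded to C8, which bears the amino group, and C8 is double-bonded to C6, which bears the hydroxyl group. In the step, C3-C2 breaks and C6-C2 forms. C2 thus leaves one end of the three-carbon unit made of C3, C8 and C6 and arrives at the other end. The reacting atoms form a ring of four atoms at the transition state.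

How did the reasoning run from there? The forecaster pictured C2 bridging both ends of the three-carbon unit at once, and it reasoned that such a passage of a carbon atom should be intrinsically difficult. It thought that the amino and hydroxyl groups would polarise the three-carbon unit, and that the imine would let the migrating carbon take up electron density. The forecaster concluded that this push and pull should bring the barrier down from that of a plain hydrocarbon shift, though it expected the step to stay harder than an allowed pericyclic one. For the geometry, both changing bonds were expected to be long at the saddle point. The forecaster reasoned that the breaking bond would be the longer of the two, since it thought that the new bond lands on an electron-rich carbon. The forecaster judged reactant and product to be close in energy, so it expected a transition state midway along the path.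

What has to be known before anything else? The geometry of the saddle point, and there the new bond comes up for inspection. The optimised structure has a C6-C2 distance of 2.09 Å at the transition state, to be set beside a C6-C2 distance of 1.53 Å at the product end of the path. The blind forecast of 2.10 Å for C6-C2 at the transition state is 0.01 Å longer than the calculated value and counts as a hit. The other question of length concerns the bond that is given up. Its starting value is a C3-C2 distance of 1.51 Å at the reactant end of the path, and the saddle point shows a C3-C2 distance of 2.08 Å at the transition state. On this second distance, the forecast of 2.18 Å for C3-C2 is 0.10 Å longer than the calculated value and counts as a hit.

How high is the saddle point? An energy needs its convention stated: the level is ωB97M-V/def2-TZVP//B3LYP-D3(BJ)/def2-SVP in the gas phase and the energies are given in electronic energy, unless something else is named; a barrier is counted from the minimum at the reactant end of the path. What separates the two ends of the path is a reaction energy of -0.4 kcal/mol in electronic energy between the minima at the two ends of the path at ωB97M-V/def2-TZVP//B3LYP-D3(BJ)/def2-SVP in the gas phase. Computed with three functionals on one geometry, the barrier in electronic energy above the minimum at the reactant end of the path in the gas phase, always with the saddle point and the minima on both sides as optimised at B3LYP-D3(BJ)/def2-SVP, comes to 66.3 kcal/mol at B3LYP-D3(BJ)/def2-SVP, 67.8 kcal/mol at M06-2X/def2-TZVP and 70.1 kcal/mol at ωB97M-V/def2-TZVP. As to the height, the blind forecast of 44.0 kcal/mol for the barrier in electronic energy above the minimum at the reactant end of the path at ωB97M-V/def2-TZVP//B3LYP-D3(BJ)/def2-SVP in the gas phase lies 26.1 kcal/mol under the calculated value.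

How far along the path does the saddle point stand? Lengths alone leave that open, and bond orders are the quantity to consult; the bond orders are of Wiberg's kind, in the IAO basis and the charges are IAO charges, at B3LYP-D3(BJ)/def2-SVP. In these terms C6-C2 has made 35% of its change in bond order at the transition state, while C3-C2 has made 62% of its change in bond order. For the pair, the two forming and breaking bonds have made 49% of their change in bond order on average. Concerning the place of the saddle point, the blind forecast that the transition state would be central holds: this is a central transition state.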